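`CC/[CH:8]=[CH:6]/C(=[OH+])[C:7](Cl)=[CH2:4]`

Start with what hangs on the reacting atoms. C4 is a bare methylene end, with two hydrogens and nothing else on it, and it is double-bonded to C7. C7 carries the chlorine. At the other end of the chain, C8 carries the ethyl group and one hydrogen, and it is double-bonded to C6, which also has one hydrogen. Between C7 and C6 sits a carbon with a protonated oxygen on it, and the formal positive charge stands on that oxygen. The chain therefore has a double bond on each side of the oxygen-bearing carbon, one with chlorine on it and one with the ethyl group.

The step as drawn is `CC/[CH:8]=[CH:6]/C(=[OH+])[C:7](Cl)=[CH2:4]>>CC[C@H:8]1[CH2:4][C+:7](Cl)C(O)=[CH:6]1`.

The step drawn here, read from left to right, is a Nazarov cyclisation.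

Now read the right-hand side. The product has a ring of five carbons. The oxygen is a hydroxyl group there, and the formal positive charge has moved to C7, which keeps its chlorine. C8 keeps the ethyl group and is drawn with a defined configuration. C4-C8 is the new bond. C4-C7 drops to a single bond, C6-C8 drops to a single bond, and the bond between C6 and the oxygen-bearing carbon rises to a double bond.

Those are the atoms to watch along the path. Bond orders are Wiberg bond orders in the IAO basis. What follows is electronic energy at B3LYP-D3(BJ)/def2-SVP in the gas phase wherever nothing else is named, with each barrier counted from the minimum at the reactant end of the path.

Take the distance between C4 and C8 to begin with: 3% into the stretch of the path in which the bonds change, the electronic energy at B3LYP-D3(BJ)/def2-SVP in the gas phase stands at 7.2 kcal/mol above the minimum at the reactant end of the path; C4-C8 is 2.71 Å long (bond order 0.09).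

Where does the transition state lie? The transition state lies at 51% of the stretch of the path in which the bonds change.

How high is that point? The calculation gives a barrier of 14.3 kcal/mol in electronic energy above the minimum at the reactant end of the path at B3LYP-D3(BJ)/def2-SVP in the gas phase. Beside it stands a barrier of 14.7 kcal/mol in electronic energy above the minimum at the reactant end of the path at ωB97M-V/def2-TZVP//B3LYP-D3(BJ)/def2-SVP in the gas phase.

How far has the bond change come at the transition state? Judged by how far the bond change has come at the transition state, 38% (under 40% early, over 60% late), the transition state is early; the per cent of the stretch says where it lies on the way, which is another measure.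

And where on the path does C4-C8 reach the midpoint of its change? C4-C8 is half changed at 58% of the stretch of the path in which the bonds change.

Along the path the bonds change in one stage.

Look again at C4 and C8: 74% into the stretch of the path in which the bonds change, the electronic energy at B3LYP-D3(BJ)/def2-SVP in the gas phase stands at 7.0 kcal/mol above the minimum at the reactant end of the path; C4-C8 is 1.81 Å long (bond order 0.76).

At 74% of that stretch the path is not yet at its end: the energy there lies 15.5 kcal/mol above the minimum at the product end of the path. The whole step has a reaction energy in electronic energy between the minima at the two ends of the path at B3LYP-D3(BJ)/def2-SVP in the gas phase that comes to -8.5 kcal/mol.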